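`C=[C:7]([C:1](C)=O)[C@H:9](C)[OH:4]`

I start with the ring. Four atoms carry the whole event: C1, C7, C9 and O4. In the reactant `C=[C:7]([C:1](C)=O)[C@H:9](C)[OH:4]` three of the four ring edges are already bonds. C1 is the carbonyl carbon of the acetyl group and it hangs on C7. C7 also bears the terminal methylene group and is joined to C9. C9 carries a methyl group, a hydrogen and the hydroxyl oxygen O4. The fourth edge, from O4 back to C1, is open.

Now the products. I get `C=[C:7]=[CH:9]C` and `C[C:1](=O)[OH:4]`. I read off the changes one at a time. C1-O4 forms. C1-C7 breaks. C9-O4 breaks. C9-C7 rises to a double bond, and that gives the allene. The hydroxyl group moves over to the acetyl carbon and leaves as acetic acid. I write the whole thing down once: `C=[C:7]([C:1](C)=O)[C@H:9](C)[OH:4]>>C=[C:7]=[CH:9]C.C[C:1](=O)[OH:4]`.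

What is open? Where on the path does the transition state lie? Do the three bonds around O4 and C1 change as one, or is there a sequence? How high is the climb?

I fix my conventions, then I walk. On energies: what follows is electronic energy at B3LYP-D3(BJ)/def2-SVP in the gas phase wherever nothing else is named, with each barrier counted from the minimum at the reactant end of the path. On the bonding measures: the charges are IAO charges and the bond orders are of Wiberg's kind, in the IAO basis.

I begin the walk in the middle of the stretch. I want to see the oxygen there, caught between its old carbon and its new one, and I want to see what the acetyl carbon still has to C7. The calculation finds that at 49% of the stretch of the path in which the bonds change the electronic energy at B3LYP-D3(BJ)/def2-SVP in the gas phase is 64.3 kcal/mol above the minimum at the reactant end of the path, with C1-O4 at 1.66 Å (bond order 0.55), C1-C7 at 1.63 Å (0.76), C9-O4 at 2.00 Å (0.46).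

Next question: where is the top? I commit to the location as computed: the transition state comes at 60% of the stretch of the path in which the bonds change. For the height, the saddle point stands for a barrier of 67.2 kcal/mol in electronic energy above the minimum at the reactant end of the path at B3LYP-D3(BJ)/def2-SVP in the gas phase. A single-point energy on the same geometry yields a barrier of 70.9 kcal/mol in electronic energy above the minimum at the reactant end of the path at ωB97M-V/def2-TZVP//B3LYP-D3(BJ)/def2-SVP in the gas phase.

Now I step past the top. What to look at next is the carbon-carbon bond of the acetyl group, and whether the oxygen keeps any hold on C9. On the product side, at 74% of the stretch of the path in which the bonds change the electronic energy at B3LYP-D3(BJ)/def2-SVP in the gas phase is 61.6 kcal/mol above the minimum at the reactant end of the path, with C1-O4 at 1.47 Å (bond order 0.84), C1-C7 at 1.88 Å (0.39), C9-O4 at 2.25 Å (0.07).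

That leaves the question of sequence. I take the new bond to oxygen and the breaking bond to C7 as my pair. In the calculation, along the path C1-C7 lags behind C1-O4.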